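What did the forecaster have in hand, and what was withheld? It had the drawn structures, the list of bonds that change, the level and the medium. It had no energy, no length and no bond order from the calculation. The drawings are `O=[C:1]=[CH:5]Br` and `[CH:3]1=[CH:8]CC1`, and they end as `O=[C:1]1[C@H:8]2CC[C@H:3]2[C@H:5]1Br`. To fix names, partner A is `O=[C:1]=[CH:5]Br`, which bears C1 and C5, and partner B is `[CH:3]1=[CH:8]CC1`, which bears C3 and C8. Two bonds form, C5-C3 and C1-C8, and a new four-membered ring stands beside the one that partner B brings along. C5 carries the bromine, and C1 carries the oxygen.

From these drawings the forecaster reasoned that C1 is the electrophilic carbon and would engage C8 strongly. It expected the contact between C5 and C3 to stay long at the saddle point, as a bond still essentially unmade. The forecaster argued that bromine would stabilise the charge gathering on C5, and that this should pull the barrier down. It thought that the small ring of the alkene should make that partner more reactive, which should pull the barrier down again. The forecaster judged that the reaction would release much energy, with one bond advanced and the other unbegun, and it concluded that the transition state should be early.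

What has to be known to start with? Whether the stationary point is a true saddle point. The optimised structure has a single imaginary frequency of 345i cm-1. Which of the two new bonds does that motion belong to? In the mode, of the stretching of the two forming bonds in the imaginary mode, C1-C8 makes up 87%.

How close have the carbons come? The pair at the bromine end comes up for inspection, and the geometry shows C5-C3 at 2.86 Å at the transition state. The forecast of 2.80 Å for C5-C3 was 0.06 Å too short, which counts as a hit. At the carbonyl end the same structure has C1-C8 at 1.74 Å. On that distance, the forecast of 2.00 Å for C1-C8 was 0.26 Å too long. For scale, the ring once closed has C5-C3 at 1.55 Å at the product end of the path and C1-C8 at 1.53 Å.

A length alone does not tell how much bonding there is, so a second measure is needed, and its definition comes with it: bond orders are Wiberg bond orders in the IAO basis and charges are IAO charges, at B3LYP-D3(BJ)/def2-SVP. By that measure, the bond order of C1-C8 at the transition state, 0.61, is larger than that of C5-C3, 0.20. The two double bonds that supply the electrons stand at a C5-C1 bond order of 1.42 at the transition state and a C8-C3 bond order of 1.28. How much of each new bond's change is done? C1-C8 has made 65% of its change in bond order, and C5-C3 has made 20% of its change in bond order. Does charge move between the molecules? It does: partner A has taken up 0.29 e of charge at the transition state.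

What does the climb cost, and from where is it counted? The convention has to be stated: the level is ωB97M-V/def2-TZVP//B3LYP-D3(BJ)/def2-SVP in the gas phase and the energies are given in electronic energy, unless something else is named; a barrier is counted from the separated molecules. What is spent on bending the two molecules, and what comes back from their contact? At the level of the geometry, the 37.8 kcal/mol of electronic energy to distort partner A, the 11.5 kcal/mol of electronic energy to distort partner B and the electronic interaction energy of -27.6 kcal/mol between them add up to the barrier of 21.7 kcal/mol in electronic energy above the separated molecules at B3LYP-D3(BJ)/def2-SVP in the gas phase. With the refined energy the saddle point stands at a barrier of 28.4 kcal/mol in electronic energy above the separated molecules at ωB97M-V/def2-TZVP//B3LYP-D3(BJ)/def2-SVP in the gas phase. The blind forecast of 17.0 kcal/mol for the barrier in electronic energy above the separated molecules at ωB97M-V/def2-TZVP//B3LYP-D3(BJ)/def2-SVP in the gas phase was 11.4 kcal/mol too low. The other end of the path is given by a -38.2 kcal/mol reaction energy in electronic energy between the separate, relaxed molecules of the two sides at ωB97M-V/def2-TZVP//B3LYP-D3(BJ)/def2-SVP in the gas phase.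

One question remains: where along the way does the saddle point lie? The averaged measure says that the two forming bonds have made 42% of their change in bond order on average at the transition state. As to its position, the blind forecast that the transition state would be early does not hold: the saddle point is central.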